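`Cl[C:5]1=[CH:8][CH:6]=[CH:4]C1.N#C[C:2]#[CH:7]`

Which bonds have to be made and broken between the labelled atoms C2, C4, C5 and C7 in `Cl[C:5]1=[CH:8][CH:6]=[CH:4]C1.N#C[C:2]#[CH:7]>>N#C[C:2]1=[CH:7][C@@H:4]2C[C@@:5]1(Cl)[CH:8]=[CH:6]2`? As drawn, from left to right, this step is a Diels-Alder reaction with an alkyne as the dienophile.

Take the diene, `Cl[C:5]1=[CH:8][CH:6]=[CH:4]C1`. It is a ring of five carbons. C5-C8 and C6-C4 are its two double bonds, joined through the single bond C8-C6, and the fifth ring atom is an unlabelled methylene carbon that links C4 to C5. What sits at the reacting atoms? C5 carries the chlorine, while C8, C6 and C4 carry one hydrogen each.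

Now the dienophile, `[CH:7]#[C:2]C#N`. Its reacting bond is the triple bond C2-C7, with the cyano group on C2 and a hydrogen on C7.

Which ends are joined? The labels pair C5 with C2 and C4 with C7, so the carbon with the chlorine is bonded to the carbon with the cyano group. Two bonds form: C5-C2 and C4-C7. Nothing breaks as drawn. C5-C8 drops to a single bond, and so does C6-C4. C8-C6 rises to a double bond. C2-C7 goes from triple to double. At the saddle point the reacting atoms C5, C2, C7, C4, C6 and C8 form a ring of six atoms.

What is new in the product, `N#C[C:2]1=[CH:7][C@H:4]2[CH:6]=[CH:8][C@:5]1(Cl)C2`? It is a bicyclic skeleton of seven carbons, with the methylene carbon as a one-atom bridge between C4 and C5. C5 now bears the chlorine at one bridgehead, and C4 bears a hydrogen at the other.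

Geometries from B3LYP-D3(BJ)/def2-SVP; on them electronic energies in the gas phase, barriers from the separated molecules. Between M06-2X/def2-TZVP and ωB97M-V/def2-TZVP this step's barrier moves by +0.5 kcal/mol: from 16.7 kcal/mol to 17.2 kcal/mol. The class's own record, 78 steps computed alike: a median move of +0.1 kcal/mol, eight of ten from -0.5 kcal/mol to +0.7 kcal/mol: this step lies inside that span. The class's median move, +0.1 kcal/mol, is small: what counts on a next step of this class computed alike is the allowance: the barrier at M06-2X/def2-TZVP with the median added came within 0.6 kcal/mol of the barrier at ωB97M-V/def2-TZVP in eight of ten or more of these steps. On this step itself 16.7 kcal/mol with the median added gives 16.8 kcal/mol, 0.4 kcal/mol from the 17.2 kcal/mol at ωB97M-V/def2-TZVP: within that allowance.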